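Seeing the two structures, the forecaster thought of a shift of the dimethylamino group from one end of a three-atom chain to the other. The reactant is `C=NC(C)(C)N(C)C` and the product is `CC(C)=NCN(C)C`; with labels the step reads `C[C:1](C)([N:2]=[CH2:3])[N:7](C)C>>C[C:1](C)=[N:2][CH2:3][N:7](C)C`. Read off the drawing: in the reactant C1 carries two methyl groups, the dimethylamino nitrogen N7 and the imine nitrogen N2, and N2 is doubly bonded to the methylene carbon C3. In the product N7 is bonded to C3. N7-C1 breaks and C3-N7 forms. C1-N2 rises to a double bond and C3-N2 drops to a single bond. The reacting atoms C1, N2, C3 and N7 make a ring of four atoms at the transition state.

Now the forecast, kept brief for my own later use. The forecaster reasoned that positive character growing on C1 would be supported by the two methyl groups and by the lone pair of N2. It reasoned that the lone pair on N7 could attack the unsubstituted carbon C3. The forecaster argued that this lone pair would ease the shift compared with a plain four-centre migration. It thought that a four-membered ring would be costly all the same, and that the old bond to N7 would have to give way in part before the new one could pay back. From this the forecaster guessed its barrier. The forecaster pictured N7 bridging the two carbons in a symmetric-looking way, and it expected only a slight energetic pull toward the product. The forecaster concluded that the transition state would be central. Both changing bonds to N7 were expected to be strongly stretched, and the forming one was guessed a little shorter than the breaking one.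

Next, what the calculation gives, geometry before energy. The saddle point shows 1.66 Å for N7-C1 and 1.74 Å for C3-N7 at the transition state. The guess that the forming bond would be the shorter of the two does not hold. For the electronic side of the picture a definition is needed: by bond order is meant the Wiberg bond order in the IAO basis, by charge the IAO charge, at B3LYP-D3(BJ)/def2-SVP on the data set's geometries. On the two bonds to N7, the calculation gives N7-C1 with a bond order of 0.77 at the transition state and C3-N7 with a bond order of 0.66. On the chain itself it gives C1-N2 with a bond order of 1.08 and C3-N2 with a bond order of 1.31. Put as shares of change: N7-C1 stands at 21% of its change in bond order, and C3-N7 stands at 65% of its change in bond order. Comparing the two: C3-N7 is further along than N7-C1 at the transition state. As an average, on average the two forming and breaking bonds stand at 43% of their change in bond order at the transition state. The charges from the calculation are 0.27 e on C1, 0.02 e on C3 and -0.09 e on N7.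

Now the energies, with the convention noted once: what follows is electronic energy at B3LYP-D3/TZVP in the gas phase wherever nothing else is named, with each barrier counted from the reactant as the data set optimised it on its own. The saddle point and the energies, at B3LYP-D3/TZVP, come from the RGD1 data set, which assigned the saddle point to this reaction with a trained classifier and reports no path followed from it at a DFT level; ours, on the data set's geometries, are the bond orders and charges, at B3LYP-D3(BJ)/def2-SVP. The data set lists this step in the opposite direction: the side told here as the reactant is the one that it lists as the product, and the barrier told here is counted from the data set's own energies of the saddle point and of that side. For the climb the calculation gives a 49.9 kcal/mol barrier in electronic energy at B3LYP-D3/TZVP in the gas phase (above the reactant as the data set optimised it on its own). Between the two sides it gives a -7.7 kcal/mol reaction energy in electronic energy at B3LYP-D3/TZVP in the gas phase (between the molecules of the two sides, each as the data set optimised it on its own). For the way back it gives a 57.7 kcal/mol reverse barrier in electronic energy at B3LYP-D3/TZVP in the gas phase (above the product as the data set optimised it on its own).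

The verdicts, item by item. On the barrier: the blind forecast of 38.0 kcal/mol for the barrier in electronic energy at B3LYP-D3/TZVP in the gas phase (above the reactant as the data set optimised it on its own) was 11.9 kcal/mol too low. On the breaking bond: the blind forecast of 2.12 Å for N7-C1 at the transition state was 0.46 Å too long. On the forming bond: the forecast of 2.05 Å for C3-N7 was 0.31 Å too long. On the position of the transition state: the blind forecast that the transition state would be central holds: the transition state is central.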